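`CC1(C)C[C@H:2]2[C:9](=O)[O:6][C@@H:4]1[CH:8]=[CH:1]2>>O=[C:9]=[O:6].CC1(C)C[CH:2]=[CH:1][CH:8]=[CH:4]1`

`CC(=O)N(C)[C@]1(C)C[C@H:2]2[C:9](=O)[O:6][C@@H:4]1[CH:8]=[CH:1]2>>O=[C:9]=[O:6].CC(=O)N(C)[C@]1(C)C[CH:2]=[CH:1][CH:8]=[CH:4]1`

The two reactions drawn here belong to one class: read from left to right, each is a retro-Diels-Alder loss of carbon dioxide from the bicyclic adduct of a 2-pyrone and an alkene.

The methyl member and the acetyl(methyl)amino member share one reacting core, and its atoms carry the same labels in each. Each reactant is a bicyclic lactone in which three bridges of two atoms each join the bridgehead carbons C2 and C4. One bridge is the lactone unit: the carbonyl carbon C9 is bound to C2, and the ring oxygen O6 is bound to C4. Another is the alkene unit, with C1 bound to C2, C8 bound to C4, and a double bond between C1 and C8. The remaining bridge is saturated: a methylene group stands on C2, and a carbon bearing no hydrogen stands on C4.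

Two bonds break, C2-C9 and C4-O6, and no bond forms between atoms that were unbound. O6-C9 rises to a double bond. C2-C1 and C8-C4 each rise to a double bond, while C1-C8 drops to a single bond.

The carbon next to C4 bears a methyl group in both members. Its other substituent is the one group that is changed: a second methyl group in the methyl member, and an acetyl(methyl)amino group, bound through nitrogen, in the acetyl(methyl)amino member. This carbon neither gains nor loses a bond. It stands next to C4, which loses its bond to O6, and the methylene group separates it from C2.

The products are carbon dioxide, which contains C9 and O6, and a cyclohexadiene that retains the changed group on its saturated carbon.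

Either member's barrier starts from the reactant at its lowest located minimum; no structure is optimised anew in the solvent model: the geometries are the gas-phase ones; electronic energy and the level B3LYP-D3(BJ)/def2-SVP apply to every barrier here; two barriers that lie 1.0 kcal/mol or less apart count as too close to call.

For the methyl member the barrier in the gas phase is 32.1 kcal/mol, for the acetyl(methyl)amino member it is 34.8 kcal/mol; the methyl member's is the lower by 2.7 kcal/mol.

In a conductor-like polarizable continuum model of acetonitrile, the methyl member has a barrier of 30.0 kcal/mol and the acetyl(methyl)amino member one of 32.9 kcal/mol; between the two lies a gap of 2.9 kcal/mol, the methyl member being the lower.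

The methyl member's barrier moves by -2.1 kcal/mol from the gas phase to the conductor-like model of acetonitrile, the acetyl(methyl)amino member's by -1.9 kcal/mol; the gap, the acetyl(methyl)amino member's barrier less the methyl member's, goes from +2.7 kcal/mol to +2.9 kcal/mol: a move of 0.2 kcal/mol.

Across 115 counted pairs of 117 reactions in this class, 2.1 kcal/mol is the median size of a barrier's move and 0.3 kcal/mol that of a gap's; eight of ten gaps move by 0.5 kcal/mol or less; 26 of the pairs have a gap that is called in the gas phase: in the conductor-like model of acetonitrile the order is kept in 23 of these, turned round in none and too close to call in 3; this pair is among those counted.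

As for a further pair of this class, the gap in the conductor-like model of acetonitrile is estimated as the gap in the gas phase, plus or minus 0.5 kcal/mol in eight cases of ten; a barrier by itself moves by 2.1 kcal/mol in the median, at least twice as far as a gap (0.3 kcal/mol); how true the continuum model is lies outside these numbers.

This pair's own move of the gap, 0.2 kcal/mol, lies within the 0.5 kcal/mol that covers eight cases of ten; the order of the two holds, with the methyl member the lower in the gas phase as in the conductor-like model of acetonitrile.

How often such an estimate holds was counted on some computed cases of the class; for further cases it may hold less often.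

B3LYP-D3(BJ)/def2-SVP puts the gas-phase barriers too low: on the same geometries ωB97M-V/def2-TZVP gives 39.1 kcal/mol for the methyl member and 41.7 kcal/mol for the acetyl(methyl)amino member.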